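Look first at what sits on the two carbons that matter in `C[CH2:1][C@H:8](C#N)[O:3][C:6](C)=[O:9]`. C8 carries a cyano group, a hydrogen and the oxygen O3, and its fourth neighbour is C1. C1 carries a methyl group and two hydrogens, one of which is named H1. Now follow the chain from O3. It leads to C6, the carbon of an acetate group, and C6 carries a methyl group and the carbonyl oxygen O9. Which atoms stand between H1 and O9 along the skeleton? C1, C8, O3 and C6, four atoms in a row.

What can the molecule do with such neighbours? Here is the reaction as drawn: `C[CH2:1][C@H:8](C#N)[O:3][C:6](C)=[O:9]>>C/[CH:1]=[CH:8]\C#N.C[C:6](=[O:3])[OH:9]`. Read the labels across the arrow. H1 leaves C1 and arrives on O9. The bond H1-O9 forms, H1-C1 breaks, and C8-O3 breaks as well. C1-C8 rises to a double bond. You can also watch the two oxygens trade places. O3 begins as the single-bonded oxygen of the ester, and O3-C6 rises to a double bond. O9 begins as the carbonyl oxygen, and C6-O9 drops to a single bond. At the transition state, H1, C1, C8, O3, C6 and O9 form a ring of six atoms.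

So where is the fork? You will find it in neither the bonds nor the acid. Both paths make and break the same bonds, and both release acetic acid, `CC(=O)O`. Each alkene carbon keeps one hydrogen, with the methyl group on C1 and the cyano group on C8. The paths part in how these two groups lie across the new double bond. In `C/C=C\C#N`, the Z-alkene, they stand on the same side. In `C/C=C/C#N`, the E-alkene, they stand on opposite sides. You can name the routes after their alkenes: the Z-alkene path and the E-alkene path.

What would you guess from the structures alone? The forecaster pictured the substituents on the forming double bond as nearly coplanar at the transition state. It reasoned that the Z-alkene path would then force the methyl group and the cyano group into a roughly eclipsed cis arrangement. The forecaster thought that the six-membered ring would limit any relief by twisting. The forecaster assumed that the cyano group would act alike on both paths. The forecaster judged that the slender cyano group would meet only a mild repulsion from the methyl group. The forecaster reasoned that this repulsion would be the source of any gap. The forecaster expected that the E-alkene path would have the lower barrier.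

Now to the energies. The setting, unless another is named: electronic energy, ωB97M-V/def2-TZVP//B3LYP-D3(BJ)/def2-SVP, the gas phase, with a barrier measured from the reactant at its lowest located minimum. The blind forecast that the E-alkene path would have the lower barrier does not hold: the barrier in electronic energy above the reactant at its lowest located minimum at ωB97M-V/def2-TZVP//B3LYP-D3(BJ)/def2-SVP in the gas phase on the Z-alkene path, 53.9 kcal/mol, and that on the E-alkene path, 54.1 kcal/mol, are about the same.

How far apart do the two saddle points lie? The barrier in electronic energy above the reactant at its lowest located minimum at ωB97M-V/def2-TZVP//B3LYP-D3(BJ)/def2-SVP in the gas phase of the E-alkene path and that of the Z-alkene path lie 0.2 kcal/mol apart, which counts as about the same. What does that leave for the fork? The Z-alkene path and the E-alkene path lie too close to name a winner.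

Now go to the other end of each path, where the alkene and the acid stand apart. The reaction energy in electronic energy between the separate, relaxed molecules of the two sides at ωB97M-V/def2-TZVP//B3LYP-D3(BJ)/def2-SVP in the gas phase on the Z-alkene path, 11.0 kcal/mol, and that on the E-alkene path, 11.5 kcal/mol, are about the same.

Next, return to the ring of six atoms on each path and ask how far its bonds have come. You need a yardstick for that: bond orders are Wiberg bond orders in the IAO basis, at B3LYP-D3(BJ)/def2-SVP. The two paths are about the same in the mean share of their change in bond order that the three forming and breaking bonds have made, the share of its change in bond order that H1-O9 has made, the share of its change in bond order that H1-C1 has made, the share of its change in bond order that C8-O3 has made and the synchronicity, all at the transition state. Where does that put the saddle point on the way from reactant to products? The transition state is central in both paths.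

Last, take each barrier once more. The Z-alkene path has a 47.5 kcal/mol barrier in electronic energy above the reactant at its lowest located minimum at B3LYP-D3(BJ)/def2-SVP in the gas phase on the Z-alkene path. The E-alkene path has a 47.8 kcal/mol barrier in electronic energy above the reactant at its lowest located minimum at B3LYP-D3(BJ)/def2-SVP in the gas phase on the E-alkene path. As a pair, the barrier in electronic energy above the reactant at its lowest located minimum at B3LYP-D3(BJ)/def2-SVP in the gas phase on the Z-alkene path, 47.5 kcal/mol, and that on the E-alkene path, 47.8 kcal/mol, are about the same.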